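Two bonds have to be made in `O=[C:5]=[CH:7]Br.C[Si](C)(C)CC[CH:4]=[O:2]>>C[Si](C)(C)CC[C@H:4]1[C@H:7](Br)[C:5](=O)[O:2]1`: C7-C4 and C5-O2. Nothing has to break outright, but two double bonds give up order: C7-C5 drops to a single bond and C4-O2 drops to a single bond.

Which atoms carry these bonds? One partner is the ketene `O=[C:5]=[CH:7]Br`. Its central carbon is C5, which holds the terminal oxygen, and its other carbon is C7, which holds one hydrogen and the bromine. The other partner is the aldehyde `C[Si](C)(C)CC[CH:4]=[O:2]`. Its carbonyl carbon is C4 and its carbonyl oxygen is O2, and C4 is tied through two methylene groups to a silicon bearing three methyl groups.

What is linked to what in the product? C7 is joined to C4, and C5 is joined to O2. C4 and O2 stay bonded, and so do C7 and C5, so the four atoms close on themselves in the sequence C4, C7, C5, O2. The product `C[Si](C)(C)CC[C@@H]1OC(=O)[C@H]1Br` is a four-membered cyclic ester.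

What does each carbon hold at the end? C5 keeps its terminal oxygen, now as a carbonyl oxygen, and has single bonds to C7 and O2. C7 has single bonds to C5, C4, the bromine and its hydrogen. C4 has single bonds to O2, C7, its hydrogen and the chain that leads to silicon. C4 and C7 are stereocentres in the product, and the product is drawn with one defined configuration at each.

How many steps lie between the partners and this ring? The calculation finds one: a single saddle point links the complex of the two partners to the product, and C7-C4 and C5-O2 both belong to that step.

Each number in a solvent rests on single points at the gas-phase geometries, in electronic energy at B3LYP-D3(BJ)/def2-SVP, and is set against the gas phase; the barrier is counted from the complex of the two partners; up to 0.5 kcal/mol counts as about the same. For this saddle point the calculation gives a barrier of 19.2 kcal/mol in the gas phase.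

In acetonitrile the conductor-like model lowers the barrier by 2.5 kcal/mol and SMD lowers it by 3.3 kcal/mol. The oxygen on C5 is a carbonyl oxygen on both sides of the arrow. In toluene the conductor-like model lowers the barrier by 1.3 kcal/mol and SMD lowers it by 1.6 kcal/mol. The bromine stands on C7 on both sides of the arrow. In the conductor-like model the barrier comes out 1.2 kcal/mol lower in acetonitrile than in toluene.

Charges are IAO charges. The labelled atoms are C4 and O2 of the aldehyde group and C5 and C7 of the ketene; C7-C4 and C5-O2 form at them, C7-C5 drops to a single bond and C4-O2 drops to a single bond. At the transition state the labelled atoms bear about as much charge, signs aside, as at the reactant end of the path. Take 100 steps computed alike whose labelled atoms bear about as much charge, signs aside, at the transition state: acetonitrile in the conductor-like model lowers the barrier in 46 of them, leaves it about the same in 36 and raises it in 18; this step is among the 46 with the lower barrier; in SMD acetonitrile lowers this step's barrier.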